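How do I read this step from its structures, and what is its barrier?

Start with the groups around the reacting atoms in `C[C:2]1=[C:8](F)[CH2:4][CH:11]=[CH:9][CH2:5]1>>C[c:2]1[c:8](F)[cH:4][cH:11][cH:9][cH:5]1.[H][H]`: the methylene carbon C4 stands next to C8, which bears the fluorine, and the methylene carbon C5 stands next to C2, which bears the methyl group. The step drawn here, read from left to right, is a loss of dihydrogen from a cyclohexa-1,4-diene to an arene. The reactant `C[C:2]1=[C:8](F)[CH2:4][CH:11]=[CH:9][CH2:5]1` has a six-membered carbon ring with one double bond between C2 and C8 and another between C9 and C11. The other neighbour of C4 is C11, and the other neighbour of C5 is C9. The H4-C4 and C5-H5 bonds break, and the H4-H5 bond forms. The products are the arene `C[c:2]1[cH:5][cH:9][cH:11][cH:4][c:8]1F`, where C4 and C5 each carry one hydrogen, and dihydrogen, `[H][H]`.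

Barriers are told in electronic energy, at B3LYP-D3(BJ)/def2-SVP; every barrier is taken from the reactant at its lowest located minimum; the geometries are those optimised in the gas phase, and a solvent model enters by single-point energies on them. From a conductor-like polarizable continuum model of acetonitrile to the SMD (solvation model based on density) continuum model of acetonitrile this step's barrier goes from 50.0 kcal/mol to 50.3 kcal/mol, a shift of +0.3 kcal/mol with the change of model. Across the 117 steps counted in this class, this change of model moves the barrier by +0.3 kcal/mol in the median; +0.2 kcal/mol to +0.3 kcal/mol covers eight of ten steps; this step, itself counted, lies at the upper edge of that span. When a further step of the class is taken up, to get the barrier in the SMD model of acetonitrile, add 0.3 kcal/mol to the one in the conductor-like model of acetonitrile, the margin being 0.1 kcal/mol, the farthest that the span runs from its median; that margin is on the change of model alone. For the step at hand, 50.0 kcal/mol plus 0.3 kcal/mol gives 50.3 kcal/mol, the very value computed in the SMD model of acetonitrile, to the tenth; the barrier in the conductor-like model of acetonitrile, left as it is, lies 0.3 kcal/mol from the value computed in the SMD model of acetonitrile.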